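Student: If I put a second hydroxy group on the carbon that loses the amino group, what happens to the barrier, and what happens at the saddle point?

Tutor: Begin with the one change. In the hydrogen member, `N#[C:7][CH2:5][CH:1](O)[NH2:6]`, C1 carries a hydrogen, a hydroxy group and the amino nitrogen N6. In the hydroxy member, `N#[C:7][CH2:5][C:1](O)(O)[NH2:6]`, that hydrogen is replaced by another hydroxy group, and every other atom stays as it was. The varied group stands on C1 itself, an atom that gives up a bond in the step.

Now read the step off the structures: `N#[C:7][CH2:5][CH:1](O)[NH2:6]>>O[CH:1]=[CH2:5].N#[C:7][NH2:6]`. The amino nitrogen leaves C1 and attaches to the cyano carbon C7, while C7 detaches from the methylene carbon C5. In labels: N6-C7 forms, C5-C7 breaks, C1-N6 breaks, and C1-C5 rises to a double bond. The reacting atoms C1, C5, C7 and N6 form a ring of four atoms at the transition state. The products are an enol and cyanamide, `N#CN`; in the hydroxy member the enol is `C=C(O)O`.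

What is open, then? How high is each barrier? Which of the three bonds has moved furthest in each member? Does the step end at a different energy?

A word on conventions for the energies: unless something else is named, an energy here is an electronic energy at ωB97M-V/def2-TZVP on geometries from B3LYP-D3(BJ)/def2-SVP in the gas phase, and a barrier is counted from the minimum at the reactant end of the path. For the barrier, the computed result is that going from the hydrogen member to the hydroxy member lowers the barrier in electronic energy above the minimum at the reactant end of the path at ωB97M-V/def2-TZVP//B3LYP-D3(BJ)/def2-SVP in the gas phase by 3.6 kcal/mol, from 79.5 kcal/mol to 75.9 kcal/mol.

Now the saddle points, and for those one more convention: bond orders are Wiberg bond orders in the IAO basis, at B3LYP-D3(BJ)/def2-SVP. The changed group stands on C1. The bond to ask about at the start is C1-N6. In the calculation, at the transition state of the hydrogen member, C1-N6 is further along than C5-C7. Turning to the other member, C1-N6 is further along than C5-C7 at the transition state of the hydroxy member, and C1-N6 and N6-C7 are about equally far along at the transition state of the hydroxy member.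

Next comes the bond that N6 makes to the cyano carbon. Within each member, at the transition state of the hydrogen member, N6-C7 is further along than C5-C7, and at the transition state of the hydroxy member, N6-C7 is further along than C5-C7. As for its length, N6-C7 at the transition state of the hydroxy member, 1.56 Å, is longer than that bond at the transition state of the hydrogen member, 1.52 Å.

Then the bond between C5 and C7, the one that lets the cyano carbon go. Here C5-C7 at the transition state of the hydrogen member, 1.64 Å, is longer than that bond at the transition state of the hydroxy member, 1.60 Å.

For the remaining quantities, the two members are about the same in the C1-N6 distance, the mean share of their change in bond order that the three forming and breaking bonds have made and the synchronicity, all at the transition state. On the position along the path, the transition state is central in both members.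

Where does the step end? At the product side, the reaction energy in electronic energy between the minima at the two ends of the path at ωB97M-V/def2-TZVP//B3LYP-D3(BJ)/def2-SVP in the gas phase for the hydrogen member, 20.6 kcal/mol, and that for the hydroxy member, 21.2 kcal/mol, are about the same.

You may also ask what the barriers are at the level of the geometries themselves. The optimised structures yield a barrier for the hydrogen member of 72.4 kcal/mol in electronic energy above the minimum at the reactant end of the path at B3LYP-D3(BJ)/def2-SVP in the gas phase. Its counterpart is a barrier for the hydroxy member of 70.4 kcal/mol in electronic energy above the minimum at the reactant end of the path at B3LYP-D3(BJ)/def2-SVP in the gas phase.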